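`O=[CH:2][NH:1]C[C:3](O)=[CH2:4]`

Start with what you can read off the drawing. C3 carries a hydroxyl group, and a double bond joins it to the methylene end C4. A single methylene carbon links C3 to N1. N1 carries a hydrogen and the formyl carbon C2, and C2 holds a hydrogen and a doubly bonded oxygen. Here is the reaction as drawn: `O=[CH:2][NH:1]C[C:3](O)=[CH2:4]>>O=[CH:2][CH2:4][C:3]1(O)C[NH:1]1`. Two bonds form, C2-C4 and N1-C3, and N1-C2 breaks. C3-C4 drops to a single bond. The formyl group thus moves from nitrogen to carbon. On the right you see a ring of three atoms: C3, N1 and the methylene carbon that links them. C3 keeps its hydroxyl group.

What would you expect from these structures alone? The forecaster reasoned that C4 would act as the nucleophilic end of an enol. C2 was thought to be the electrophilic carbon of an amide carbonyl. The natural opening move would then be an aldol-like attack of C4 on C2. The forecaster argued that this attack would push electron density through C3 toward the hydroxyl oxygen (a mistake, since an enol's attack draws density away from that oxygen) and that C3 would become electron poor. C2 should then carry a fourth substituent and should want to shed the nitrogen. The released nitrogen would then swing onto C3 and N1-C2 would lengthen. The forecaster concluded that C2-C4 should be the first bond to form. N1-C3 and the rupture of N1-C2 should belong to a second phase. The forecaster expected a single transition state with two distinguishable stages.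

How far along should that transition state lie? The forecaster judged that the product would offer no obvious gain in stability over the reactant. The transition state should then look like the product and lie late on the path. And how high should it be? The forecaster reasoned that the enol would give up its conjugation and that the formyl group would lose its stabilisation from nitrogen. It also reasoned that a small nitrogen ring would have to close and that the changing bonds would have to share one compact transition state. The forecaster inferred the height of the barrier from these costs.

Now to the calculation. From here on, energies are given in electronic energy at B3LYP-D3(BJ)/def2-SVP in the gas phase, unless something else is named, and a barrier is counted from the minimum at the reactant end of the path. For the bonds, the charges are IAO charges and the bond orders are of Wiberg's kind, in the IAO basis.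

Follow the three bonds around C2 and N1 along the path, and stop on the climb. 51% into the stretch of the path in which the bonds change, the electronic energy at B3LYP-D3(BJ)/def2-SVP in the gas phase stands at 59.1 kcal/mol above the minimum at the reactant end of the path; C2-C4 is 1.93 Å long (bond order 0.41), N1-C3 is 2.08 Å long (0.10), N1-C2 is 1.52 Å long (0.87).

Where does the transition state lie? The transition state comes at 65% of the stretch of the path in which the bonds change. At that saddle point, look at the same three bonds: 65% into the stretch of the path in which the bonds change, the electronic energy at B3LYP-D3(BJ)/def2-SVP in the gas phase stands at 70.3 kcal/mol above the minimum at the reactant end of the path; C2-C4 is 1.70 Å long (bond order 0.74), N1-C3 is 1.86 Å long (0.43), N1-C2 is 1.65 Å long (0.68). C2-C4 is further along than N1-C2 at the transition state, and at the transition state, N1-C3 is less advanced than C2-C4. The blind forecast that the transition state would be late does not hold: judged by how far the bond changes have come, the transition state is central.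

And how high is the saddle point? Its height comes to a barrier of 70.3 kcal/mol in electronic energy above the minimum at the reactant end of the path at B3LYP-D3(BJ)/def2-SVP in the gas phase. Beside it stands a barrier of 68.5 kcal/mol in electronic energy above the minimum at the reactant end of the path at ωB97M-V/def2-TZVP//B3LYP-D3(BJ)/def2-SVP in the gas phase. The blind forecast of 48.0 kcal/mol for the barrier in electronic energy above the minimum at the reactant end of the path at B3LYP-D3(BJ)/def2-SVP in the gas phase came out 22.3 kcal/mol too low.

Do the bonds change together or one after the other? The blind forecast that the path would run in two stages does not hold: along the path the bonds change in one stage. For the sequence itself, the forecast that C2-C4 would change before N1-C2 along the path holds: along the path C2-C4 changes before N1-C2. C2-C4 reaches half of its change at 54% of the stretch of the path in which the bonds change, and N1-C2 reaches half of its change at 69% of that stretch. Along the path N1-C3 and N1-C2 change together.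

Now read the same three bonds once more, at the other edge of that stretch. 100% into the stretch of the path in which the bonds change, the electronic energy at B3LYP-D3(BJ)/def2-SVP in the gas phase stands at 35.8 kcal/mol above the minimum at the reactant end of the path; C2-C4 is 1.54 Å long (bond order 0.96), N1-C3 is 1.47 Å long (0.92), N1-C2 is 2.32 Å long (0.08). The point at 100% of that stretch is not the path's end: its energy stands 7.2 kcal/mol above the minimum at the product end of the path. The calculation gives a reaction energy of 28.6 kcal/mol in electronic energy between the minima at the two ends of the path at B3LYP-D3(BJ)/def2-SVP in the gas phase.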